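Study notes on one ring closure, drawn with its labels: `C[C:7]([N:4]=[C:5](N)N)=[C:1](C)C>>C[C:7]1=[N:4][C:5](N)(N)[C:1]1(C)C`.

The forecaster thought of a conjugated four-atom unit closing end to end. Reading the drawing first: C1 carries two methyl groups, C7 carries one methyl group and N4, and C5 carries two amino groups besides N4. C5-C1 forms, C7-C1 drops to a single bond, C7-N4 rises to a double bond and C5-N4 drops to a single bond. No bond breaks outright, and C5-C1 is the one new connection. The drawn product has a four-membered ring made of C1, C7, N4 and C5. C1 and C5 each go from three neighbours to four, and C5 ends up joined to three nitrogens and to C1.

Now the forecast. The forecaster reasoned that a closure to a four-membered ring would be difficult by nature. It reasoned that the conjugation of the open form would have to be broken and that the two ends would start far apart. The substituents were expected to make matters worse. The forecaster argued that the two amino groups would make C5 part of a strongly delocalized unit in the open form. It thought that turning C5 into a tetrahedral carbon would cost that delocalization. The forecaster judged that joining C5 to the carbon with two methyl groups would bring a further cost in so small a ring. The forecaster concluded that the ring-closed side would lie uphill, and it inferred that the saddle point would be late, with the new bond already substantially developed. The forecaster reasoned that all these costs would show in the barrier, and it reasoned that the C5-C1 separation at the saddle point would reflect that late position.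

What does the calculation make of all this? On the computed path, the path runs in one stage, with a single imaginary frequency of 409i cm-1.

How long is the new bond at the top? The optimised structure has C5-C1 at 2.19 Å at the transition state. The forecast of 2.10 Å for C5-C1 is 0.09 Å shorter than the calculated value and counts as a hit. The closed ring has C5-C1 at 1.60 Å at the product end of the path.

Next, the bonding across the whole ring. The charges are IAO charges and the bond orders are of Wiberg's kind, in the IAO basis, at B3LYP-D3(BJ)/def2-SVP. The new bond comes in as C5-C1 with a bond order of 0.40 at the transition state. C5-C1 has covered 43% of the way to its product bond order. The other three bonds of the ring are C7-C1 with a bond order of 1.24, C7-N4 with a bond order of 1.56 and C5-N4 with a bond order of 1.17. On the place of the saddle point along the path, the blind forecast that the transition state would be late does not hold: the saddle point is central.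

Charges at the two ends of the new bond are worth a note for later. At the carbon with the two methyl groups the calculation has C1 with a charge of -0.05 e at the reactant end of the path, then C1 with a charge of -0.13 e at the transition state. The carbon with the two amino groups shows C5 with a charge of 0.36 e at the reactant end of the path, then C5 with a charge of 0.36 e at the transition state.

Energies come last in these notes. Barriers are counted from the minimum at the reactant end of the path; unless something else is named they are given in electronic energy, in the gas phase, at ωB97M-V/def2-TZVP//B3LYP-D3(BJ)/def2-SVP. For the step as a whole the calculation has a reaction energy of 15.0 kcal/mol in electronic energy between the minima at the two ends of the path at ωB97M-V/def2-TZVP//B3LYP-D3(BJ)/def2-SVP in the gas phase. How high is the climb? Keeping the structures of the saddle point and of the minima on both sides as B3LYP-D3(BJ)/def2-SVP gave them, the barrier in electronic energy above the minimum at the reactant end of the path in the gas phase is 48.2 kcal/mol at B3LYP-D3(BJ)/def2-SVP, 50.1 kcal/mol at M06-2X/def2-TZVP and 48.1 kcal/mol at ωB97M-V/def2-TZVP. The blind forecast of 39.0 kcal/mol for the barrier in electronic energy above the minimum at the reactant end of the path at ωB97M-V/def2-TZVP//B3LYP-D3(BJ)/def2-SVP in the gas phase lies 9.1 kcal/mol under the calculated value.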